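`C[C@@H:9](F)/[CH:8]=[CH:7]\[CH:3]=[CH2:4]>>C/[C:9](F)=[CH:8]/[CH:7]=[CH:3]\[CH3:4]`

`C[C@H:9](c1ccccc1)/[CH:8]=[CH:7]\[CH:3]=[CH2:4]>>C/[C:9](c1ccccc1)=[CH:8]/[CH:7]=[CH:3]\[CH3:4]`

Read from left to right, both reactions drawn here are of one class: each is a [1,5]-sigmatropic hydrogen shift.

The single change between the two structures is the group on C9: a fluorine atom in the fluoro member, a phenyl ring in the phenyl member. Each reactant is an open chain of six carbons: the terminal methylene carbon C4 is double-bonded to C3, C3 is joined by a single bond to C7, C7 is double-bonded to C8, C8 is joined to C9, and a methyl group on C9 is the sixth carbon of the chain. C9 is a stereocentre with four different substituents: C8, the methyl group, the varied group and the hydrogen H9. In both members the H9-C4 bond forms and the H9-C9 bond breaks, which carries H9 from C9 to C4. C9-C8 and C7-C3 each rise to a double bond, while C8-C7 and C3-C4 each drop to a single bond. The varied group stands directly on C9, an atom that loses a bond, and it stays there. Each product is a conjugated diene spanning C9, C8, C7 and C3, with C4 now a methyl group that bears the former H9. C9 is trigonal in both products, holding the methyl group and the fluorine atom in the fluoro member, the methyl group and the phenyl ring in the phenyl member.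

Which barrier is the lower is said only for gaps over 1.0 kcal/mol; every barrier below is computed at B3LYP-D3(BJ)/def2-SVP in the gas phase; both kinds of energy rest on the geometries computed at B3LYP-D3(BJ)/def2-SVP, and the harmonic frequencies are computed there too; the two barriers have one kind of zero: the reactant at its lowest located minimum; 298.15 K and 1 atm, ideal gas, are the conditions of the free energies.

The fluoro member comes to a barrier of 34.5 kcal/mol in electronic energy, the phenyl member to one of 33.3 kcal/mol, a gap of 1.2 kcal/mol with the phenyl member as the lower.

In free energy the calculation gives 32.9 kcal/mol for the fluoro member and 31.2 kcal/mol for the phenyl member; between the two lies a gap of 1.7 kcal/mol, the phenyl member being the lower.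

With the change of the kind of energy the fluoro member's barrier moves by -1.6 kcal/mol and the phenyl member's by -2.1 kcal/mol; taken as the phenyl member's barrier less the fluoro member's, the gap is -1.2 kcal/mol in electronic energy and -1.7 kcal/mol in free energy, a move of 0.5 kcal/mol.

Among 146 counted pairs that 105 reactions of the class form, a single barrier moves by a median of 1.7 kcal/mol, the gap of a pair by a median of 0.3 kcal/mol, signs left aside; eight of ten gaps keep within 0.8 kcal/mol; 58 of the pairs have a gap that is called in electronic energy: in free energy the order is kept in 53 of these, turned round in none and too close to call in 5; the count holds this pair too.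

Turning to a further pair of the class, carry the gap over from electronic energy to free energy unchanged and allow 0.8 kcal/mol, which covers eight cases of ten; against a gap's 0.3 kcal/mol, a barrier's own median move is 1.7 kcal/mol: twice as much or more; none of these numbers says how accurate the harmonic treatment is.

With 0.5 kcal/mol, the move of this pair's gap lies within the 0.8 kcal/mol that eight of ten keep; the pair's order holds: the phenyl member has the lower barrier in electronic energy and in free energy.

How often such an estimate holds was counted on some computed cases of the class; for further cases it may hold less often.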